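What sits on the reacting atoms? The methyl member is drawn as `N#Cc1cccc([C:6]#[N+:5][O-:7])c1.C[C:3]#[CH:1]>>C[c:3]1[c:6](-c2cccc(C#N)c2)[n:5][o:7][cH:1]1`. The nitrile oxide `N#Cc1cccc([C:6]#[N+:5][O-:7])c1` carries an aryl ring on C6, and that ring bears a cyano group. Its partner `[CH:1]#[C:3]C` is a terminal alkyne: C1 bears a hydrogen and C3 bears the methyl group. In the other member the alkyne is `[CH:1]#[C:3]C(F)(F)F`, with a trifluoromethyl group on C3. That group is the one change, and it stands on an atom that gains a bond.

Which bonds must form? Two bonds form, C6-C3 and O7-C1, and the atoms C3, C6, N5, O7 and C1 close a ring of five atoms. C6-N5, drawn triple in the nitrile oxide, and C3-C1, drawn triple in the alkyne, both end up inside that ring.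

What would the change do to the barrier? The forecaster reasoned that the cyano group would lower the frontier orbitals of the dipole. It expected the alkyne's filled orbital to feed the dipole's empty orbital, so a methyl group should help by raising that filled orbital. A trifluoromethyl group should pull that orbital down and make the alkyne a poorer donor. Its lowered empty orbital might open a competing interaction with the dipole's filled orbital. The forecaster judged that this competition would only partly make up for the poorer donor ability. The forecaster concluded that the methyl member would have the lower barrier and guessed a figure for the gap.

The setting, unless another is named: electronic energy, ωB97M-V/def2-TZVP//B3LYP-D3(BJ)/def2-SVP, the gas phase, with a barrier measured from the separated molecules. The blind forecast that the methyl member would have the lower barrier does not hold: the barrier in electronic energy above the separated molecules at ωB97M-V/def2-TZVP//B3LYP-D3(BJ)/def2-SVP in the gas phase for the methyl member, 16.7 kcal/mol, is higher than that for the trifluoromethyl member, 11.6 kcal/mol. As for the size of the gap, the blind forecast of 2.0 kcal/mol for the gap by which the methyl member would lie below the other, both barriers taken in electronic energy above the separated molecules at ωB97M-V/def2-TZVP//B3LYP-D3(BJ)/def2-SVP in the gas phase, came out 7.1 kcal/mol too large. Going from the trifluoromethyl member to the methyl member, the barrier in electronic energy above the separated molecules at ωB97M-V/def2-TZVP//B3LYP-D3(BJ)/def2-SVP in the gas phase of the methyl member lies 5.1 kcal/mol above that of the trifluoromethyl member.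

What do the two transition states look like, bond by bond? The bond orders are of Wiberg's kind, in the IAO basis, at B3LYP-D3(BJ)/def2-SVP. The group stands on C3. The bond at that atom is C6-C3, and its partner in closing the ring is O7-C1. At the transition state of the methyl member, C6-C3 and O7-C1 are about equally far along. At the transition state of the trifluoromethyl member, C6-C3 and O7-C1 are about equally far along. Set side by side, the two members are about the same in the mean share of their change in bond order that the two forming bonds have made, the share of its change in bond order that C6-C3 has made and the share of its change in bond order that O7-C1 has made, all at the transition state. On the place of the saddle point along the path, the transition state is early in both members.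

How evenly do the two new bonds grow? The synchronicity at the transition state of the methyl member, 0.93, is smaller than that at the transition state of the trifluoromethyl member, 1.00.

Where does the step end? The reaction energy in electronic energy between the separate, relaxed molecules of the two sides at ωB97M-V/def2-TZVP//B3LYP-D3(BJ)/def2-SVP in the gas phase for the trifluoromethyl member, -89.5 kcal/mol, is lower than that for the methyl member, -83.0 kcal/mol.

One further pair of barriers remains: the barrier in electronic energy above the separated molecules at B3LYP-D3(BJ)/def2-SVP in the gas phase for the methyl member, 12.9 kcal/mol, is higher than that for the trifluoromethyl member, 7.1 kcal/mol.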